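`C[C:7]1(C)[C:6](=O)[O:9][C@H:2]1c1ccc(Br)cc1`

The bonds to look at are C7-C6, C2-O9, C7-C2 and O9-C6, and they stand in this reaction: `C[C:7]1(C)[C:6](=O)[O:9][C@H:2]1c1ccc(Br)cc1>>C[C:7](C)=[CH:2]c1ccc(Br)cc1.O=[C:6]=[O:9]`. As drawn, from left to right, this step is a loss of carbon dioxide from a beta-lactone ([2+2] cycloreversion to an alkene).

The starting molecule `C[C:7]1(C)[C:6](=O)[O:9][C@H:2]1c1ccc(Br)cc1` has a four-membered ring made of the atoms C2, C7, C6 and O9, which stand in that order around the ring. C6 is the carbonyl carbon of the lactone: it carries a double bond to an oxygen outside the ring and a single bond to the ring oxygen O9. C7 is a quaternary carbon with two methyl groups and no hydrogen, and its two ring bonds go to C6 and C2. C2 bears one hydrogen and a para-bromophenyl group, and it is the one stereocentre of the molecule as drawn. The bromine stands on the benzene ring opposite the point where that ring is attached to C2. The benzene ring and both methyl groups keep all their bonds as drawn.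

Two bonds break. C7-C6 is the carbon-carbon bond between the quaternary carbon and the carbonyl carbon. C2-O9 is the carbon-oxygen bond between the benzylic carbon and the ring oxygen. These two stand on opposite sides of the ring and share no atom, so the ring comes apart into two fragments. C7-C2 rises to a double bond in the alkene `C[C:7](C)=[CH:2]c1ccc(Br)cc1`, where C2 is no longer a stereocentre. O9-C6 rises to a double bond in `O=[C:6]=[O:9]`, where C6 now stands between two doubly bonded oxygens.

Both barriers count from the reactant at its lowest located minimum, at B3LYP-D3(BJ)/def2-SVP in the gas phase, with geometries and harmonic frequencies of that level; in this class one molecule passes through the saddle point. Added here is the change in zero-point energy, the energy that a molecule's vibrations keep even at absolute zero. 37.0 kcal/mol in electronic energy, 34.5 kcal/mol with zero-point energy: a correction of -2.5 kcal/mol. Over 170 counted reactions of the class: a median of -2.4 kcal/mol, -2.8 kcal/mol to -2.0 kcal/mol for four in five. What to try on a further reaction of the class: take off 2.4 kcal/mol, allow a margin of 0.4 kcal/mol; at least four cases in five stayed inside that. Here: 34.6 kcal/mol with the median correction, 34.5 kcal/mol by the calculation: 0.1 kcal/mol apart, inside the margin.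

How often such an estimate holds was counted on some computed cases of the class; for further cases it may hold less often.

This step's electronic barrier is better taken from ωB97M-V/def2-TZVP, which on the same geometries gives 44.1 kcal/mol.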